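The forecaster could see the structures, the bonds that change, the level and the medium, and it could see no number of the calculation. No barrier, no length and no charge lay before it.

The reaction as drawn is `c1ccc([C:4]#[N+:2][S-:1])cc1.COC(OC)[C:9]#[CH:7]>>COC(OC)[c:9]1[c:4](-c2ccccc2)[n:2][s:1][cH:7]1`. As drawn, from left to right, this step is a 1,3-dipolar cycloaddition of a nitrile sulfide to an alkyne. Partner A is `[S-:1][N+:2]#[C:4]c1ccccc1`, which bears S1, N2 and C4, and partner B is `[CH:7]#[C:9]C(OC)OC`, which bears C7 and C9.

What can be read off the drawing? C4 carries the phenyl ring and is joined to N2, and N2 is joined to S1. C9 carries the dimethoxymethyl group, and C7 carries a hydrogen. Partner A holds a triple bond between C4 and N2, and partner B holds one between C9 and C7. The bonds C4-C9 and S1-C7 form, and no bond is drawn as breaking. The product holds a five-membered ring of one sulfur, one nitrogen and three carbons.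

How high should the barrier be? The forecaster reasoned that the gain of the new five-membered ring would drive the step strongly. It judged that partner A would be a weak and polarizable dipole. It expected a rather low barrier.

How long should the forming bonds be at the saddle point? The forecaster reasoned that sulfur would engage from a long distance because of its large radius and diffuse orbitals. It expected C4-C9 to be the shorter contact and S1-C7 to stay long.

Where should the transition state lie along the path? The forecaster concluded that a low barrier and a strongly exothermic step should place it early. It pictured both triple bonds only slightly stretched and the dipole only a little bent.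

The calculation starts from the saddle point itself. The optimised structure has a single imaginary frequency of 360i cm-1. Along the path the bonds change in one stage.

Take the carbon-carbon contact. The saddle point has C4-C9 measuring 2.33 Å at the transition state, against C4-C9 measuring 1.45 Å at the product end of the path. The blind forecast of 2.25 Å for C4-C9 at the transition state turned out 0.08 Å too short, which counts as a hit.

The contact at sulfur is the next question. The computed geometry has S1-C7 measuring 2.65 Å, against S1-C7 measuring 1.72 Å at the product end of the path. The blind forecast of 2.55 Å for S1-C7 at the transition state turned out 0.10 Å too short, which counts as a hit.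

How far have the bonds come at that point? Bond orders are Wiberg bond orders in the IAO basis and charges are IAO charges, at B3LYP-D3(BJ)/def2-SVP. The two new bonds stand at a C4-C9 bond order of 0.22 at the transition state and an S1-C7 bond order of 0.26. The bonds drawn triple in the partners show a C4-N2 bond order of 2.18 and a C9-C7 bond order of 2.60. C4-C9 has made 18% of its change in bond order, and S1-C7 has made 21% of its change in bond order. The two forming bonds have made 20% of their change in bond order on average. The blind forecast that the transition state would be early holds: the saddle point is early.

How evenly do the two new bonds share the motion? At the transition state, S1-C7 and C4-C9 are about equally far along, with a synchronicity of 0.94 at the transition state. Of the stretching of the two forming bonds in the imaginary mode, C4-C9 makes up 74%, and of the stretching of the two forming bonds in the imaginary mode, S1-C7 makes up 26%.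

Does charge pass between the partners? Partner A has given up 0.07 e of charge at the transition state, and partner B has taken up 0.07 e of charge at the transition state. S1 shows -0.11 e on S1 at the reactant end of the path and 0.04 e on S1 at the transition state. C9 shows -0.06 e on C9 at the reactant end of the path and -0.10 e on C9 at the transition state.

Energies come next. The level is ωB97M-V/def2-TZVP//B3LYP-D3(BJ)/def2-SVP in the gas phase, the energies are given in electronic energy and a barrier is counted from the separated molecules, unless something else is named.

Which pair of frontier orbitals lies closer in energy? Partner A has the HOMO of partner A at -5.7 eV at B3LYP-D3(BJ)/def2-SVP and the LUMO of partner A at -1.9 eV at B3LYP-D3(BJ)/def2-SVP. Partner B has the HOMO of partner B at -7.5 eV at B3LYP-D3(BJ)/def2-SVP and the LUMO of partner B at 0.7 eV at B3LYP-D3(BJ)/def2-SVP. The gap from the HOMO of partner A to the LUMO of partner B at B3LYP-D3(BJ)/def2-SVP, 6.4 eV, is larger than the gap from the HOMO of partner B to the LUMO of partner A at B3LYP-D3(BJ)/def2-SVP, 5.5 eV.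

What separates the two ends of the step? The calculation gives a -88.6 kcal/mol reaction energy in electronic energy between the separate, relaxed molecules of the two sides at ωB97M-V/def2-TZVP//B3LYP-D3(BJ)/def2-SVP in the gas phase.

What does it cost to bring the partners to the saddle point? The electronic distortion energy of partner B at B3LYP-D3(BJ)/def2-SVP in the gas phase, 8.6 kcal/mol, is smaller than that of partner A, 13.9 kcal/mol. The 13.9 kcal/mol of electronic energy to distort partner A, the 8.6 kcal/mol of electronic energy to distort partner B and the electronic interaction energy of -18.1 kcal/mol between them add up to the barrier of 4.4 kcal/mol in electronic energy above the separated molecules at B3LYP-D3(BJ)/def2-SVP in the gas phase.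

What does a surrounding continuum do to that barrier? At B3LYP-D3(BJ)/def2-SVP, in electronic energy, the SMD (solvation model based on density) continuum model of toluene in place of the gas phase raises the barrier, counted from the separated molecules, by 2.6 kcal/mol. At B3LYP-D3(BJ)/def2-SVP, in electronic energy, the SMD (solvation model based on density) continuum model of acetonitrile in place of the gas phase raises the barrier, counted from the separated molecules, by 3.1 kcal/mol.

And how high is the barrier across the levels? The barrier in electronic energy above the separated molecules in the gas phase, always with the saddle point and the minima on both sides as optimised at B3LYP-D3(BJ)/def2-SVP, comes to 4.4 kcal/mol at B3LYP-D3(BJ)/def2-SVP, 4.5 kcal/mol at B3LYP-D3(BJ)/6-31G(d), 8.2 kcal/mol at M06-2X/6-31G(d), 10.4 kcal/mol at M06-2X/def2-TZVP and 8.3 kcal/mol at ωB97M-V/def2-TZVP. The blind forecast of 12.0 kcal/mol for the barrier in electronic energy above the separated molecules at ωB97M-V/def2-TZVP//B3LYP-D3(BJ)/def2-SVP in the gas phase turned out 3.7 kcal/mol too high.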